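The drawn structures, `C[C@@H]1C[N:1]2CCC[C@H]2C[C@]1(O)C#Cc1cccc2ccccc12.CNC(=O)[CH2:8][Cl:6]>>CNC(=O)[CH2:8][N@+:1]12CCC[C@H]1C[C@](O)(C#Cc1cccc3ccccc13)[C@H](C)C2.[Cl-:6]`, show each reacting atom with its neighbours. In the substrate, a five-membered ring and a six-membered ring share one bond, and a nitrogen atom stands at one end of that bond. This atom is N1: it carries three ring carbons, no hydrogen and a lone pair. A methyl group stands on one ring carbon, and the neighbouring ring carbon holds a hydroxyl group and an alkyne that ends in a naphthyl group; neither of these two carbons is bonded to N1. In the chloroacetamide, C8 is a methylene carbon bonded to Cl6 and to the carbonyl carbon of a methylamide group. On the product side, N1 carries four carbons and a formal positive charge, and chloride stands apart as an anion. So N1-C8 forms and C8-Cl6 breaks, and these are the only two bonds that change. The drawing shows an SN2 attack on an alkyl halide by a tertiary amine.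

How long are the two bonds at the transition state, and how much bonding does each show there? For reference, the chloroacetamide has C8-Cl6 of length 1.79 Å in the path's first minimum, and the product has N1-C8 at 1.51 Å at the end of the path. The structure between these two pictures has N1-C8 at 2.03 Å and C8-Cl6 at 2.31 Å at the saddle point. Here, the charges and the Wiberg bond orders were computed with GFN2-xTB. The optimised structure carries an N1-C8 bond order of 0.36 at the saddle point and a C8-Cl6 bond order of 0.49. Which partner gives up electrons to the other? The substrate has given up charge at the transition state, and the chloroacetamide has taken up charge at the saddle point.

There remains the energy of this structure. The neural network potential OrbMol v2 provided energies and structures. In what follows, gas-phase electronic energy is meant, counted from the two partners' complex, if nothing else is said. How high is this step? The calculation assigns it a barrier that comes to 27.8 kcal/mol. One starting conformer lies behind the barrier. The potential imitates ωB97M-V in def2-TZVPD.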